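`c1ccc([C:6]2=[CH:5][C@@H:3]3O[C@H:9]2[CH:4]=[CH:7]3)nc1>>[CH:7]#[CH:4].c1ccc(-[c:6]2[cH:9]o[cH:3][cH:5]2)nc1`

`c1cc([C:6]2=[CH:5][C@@H:3]3O[C@H:9]2[CH:4]=[CH:7]3)co1>>[CH:7]#[CH:4].c1cc(-[c:6]2[cH:9]o[cH:3][cH:5]2)co1`

Each of the two reactions drawn here, read from left to right, is a retro-Diels-Alder loss of an alkyne from a 7-oxanorbornadiene to a furan.

The 2-pyridyl member and the 3-furyl member share one reacting core. C3 and C9 are the bridgehead carbons, linked through the bridging oxygen and by two unsaturated carbon bridges: one runs through C5 and C6, the other through C7 and C4. The six carbons form a six-membered ring, and the oxygen spans it to give two five-membered rings. In both reactions C9-C4 and C3-C7 break, and no bond forms between atoms that were unbonded. C4 and C7 depart as ethyne, the first product of each reaction, and C7-C4 becomes its triple bond. The ring made of the oxygen, C3, C5, C6 and C9 remains as a furan: C9-C6 and C5-C3 gain double-bond character, and C6-C5 drops to a single bond. The one group that is changed stands on C6, next to C9, which loses a bond. In the 2-pyridyl member this group is a six-membered ring with one nitrogen, joined to C6 through the carbon next to that nitrogen. In the 3-furyl member it is a five-membered ring with one oxygen, joined to C6 through a carbon separated from that oxygen by one further carbon. Each furan product carries its group on C6.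

Gaps of 1.0 kcal/mol or less are left uncalled; the zero of both barriers is the reactant at its lowest located minimum; electronic energy and the level B3LYP-D3(BJ)/def2-SVP apply to every barrier here; the energies in both media rest on the geometries optimised in the gas phase.

In the gas phase the calculation gives 36.6 kcal/mol for the 2-pyridyl member and 38.1 kcal/mol for the 3-furyl member; between the two lies a gap of 1.5 kcal/mol, the 2-pyridyl member being the lower.

For the 2-pyridyl member the barrier in a conductor-like polarizable continuum model of toluene is 36.8 kcal/mol, for the 3-furyl member it is 38.1 kcal/mol; the 2-pyridyl member's is the lower by 1.3 kcal/mol.

The change from the gas phase to the conductor-like model of toluene moves the 2-pyridyl member's barrier by +0.2 kcal/mol and the 3-furyl member's by 0.0 kcal/mol; taken as the 3-furyl member's barrier less the 2-pyridyl member's, the gap is +1.5 kcal/mol in the gas phase and +1.3 kcal/mol in the conductor-like model of toluene, a move of 0.2 kcal/mol.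

Among 202 counted pairs that 157 reactions of the class form, barriers move by 0.1 kcal/mol in the median, gaps by 0.1 kcal/mol, each taken without its sign; in eight of ten pairs the gap moves by 0.2 kcal/mol at most; 95 of the pairs have a gap that is called in the gas phase: in the conductor-like model of toluene the order is kept in 93 of these, turned round in none and too close to call in 2; the count takes in this pair too.

Should a further pair of this class come up, the gap in the conductor-like model of toluene is estimated as the gap in the gas phase, plus or minus 0.2 kcal/mol in eight cases of ten; the barriers themselves move no further in this class: 0.1 kcal/mol in the median against 0.1 kcal/mol; none of these numbers says how accurate the continuum model is.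

For this pair the gap's move is 0.2 kcal/mol: within the 0.2 kcal/mol that covers eight cases of ten; the 2-pyridyl member has the lower barrier in the gas phase and in the conductor-like model of toluene alike: the order holds.

How often such an estimate holds was counted on some computed cases of the class; for further cases it may hold less often.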